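The forecaster thought at once of a thermal sigmatropic hydrogen migration. The reactant is drawn as `CC(C)(C)O[C@@H:7](C)/[CH:5]=[CH:3]\[CH:2]=[CH2:6]`. The product is drawn as `CC(C)(C)O/[C:7](C)=[CH:5]\[CH:3]=[CH:2]/[CH3:6]`. H7 stands on C7, a saturated carbon that also carries a methyl group and the oxygen of the tert-butoxy group. The chain runs from C7 through C5, C3 and C2 to the terminal carbon C6. In the product the former H7 stands on C6, and the two double bonds of the chain are drawn one position further along. H7-C7 breaks and H7-C6 forms.

The forecaster reasoned that the cis double bond between C5 and C3 would bring C6 close enough to the hydrogen on C7 for a direct transfer. It reasoned that the carbon-hydrogen bond at C7 should be weaker than in an unsubstituted pentadiene, because C7 carries both the methyl group and the alkoxy group. The oxygen lone pair was expected to support C7 as the hydrogen departs. The product was expected to be the more stable side, since it would place the oxygen on an unsaturated carbon next to the new diene. The forecaster concluded that both effects should bring the barrier somewhat below that of the parent shift. For the geometry, the forecaster pictured a hydrogen shared between the two carbons. The bond to C7 should remain the shorter of the two, and the bond to C6 should be the longer. The forecaster judged the two partial bonds comparable in length, and it reasoned that the transition state would therefore be central.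

The optimised path begins with H7-C7 measuring 1.10 Å at the reactant end of the path, an ordinary carbon-hydrogen distance. At the saddle point the optimised structure has H7-C7 measuring 1.43 Å at the transition state. For this breaking bond, the forecast of 1.38 Å for H7-C7 came out 0.05 Å too short, which counts as a hit. The other contact of the migrating hydrogen is to the terminal carbon, where the calculation finds H7-C6 measuring 1.44 Å. The forecast of 1.50 Å for H7-C6 came out 0.06 Å too long, which counts as a hit.

Distances say where the hydrogen stands; how much bonding each contact carries is a question of bond orders. A convention comes in here: the charges are IAO charges and the bond orders are of Wiberg's kind, in the IAO basis, at B3LYP-D3(BJ)/def2-SVP. The hydrogen shows an H7-C7 bond order of 0.45 at the transition state and an H7-C6 bond order of 0.46. Set against the whole change of each bond, H7-C7 stands at 51% of its change in bond order, and H7-C6 stands at 47% of its change in bond order. The carbon chain takes part as well, with a C7-C5 bond order of 1.28, a C5-C3 bond order of 1.49 and a C3-C2 bond order of 1.42. The remaining link of the chain has a C2-C6 bond order of 1.41. Over all changing bonds the computed structure reaches a synchronicity of 0.97 at the transition state. As to where the saddle point lies along the path, the blind forecast that the transition state would be central holds: the transition state is central.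

What remains is the height of the saddle point. For the energy, unless something else is named, an energy here is a free energy (harmonic, 1 M) at ωB97X-D/def2-SVP on geometries from B3LYP-D3(BJ)/def2-SVP in the gas phase, and a barrier is counted from the reactant at its lowest located minimum. The climb from the reactant comes out as a barrier in free energy (harmonic, 1 M) above the reactant at its lowest located minimum at ωB97X-D/def2-SVP//B3LYP-D3(BJ)/def2-SVP in the gas phase that comes to 35.4 kcal/mol. Against that value, the blind forecast of 33.0 kcal/mol for the barrier in free energy (harmonic, 1 M) above the reactant at its lowest located minimum at ωB97X-D/def2-SVP//B3LYP-D3(BJ)/def2-SVP in the gas phase came out 2.4 kcal/mol too low.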